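In `CC(C)/[CH:8]=[S+:3]/[O-:9].CS(=O)(=O)/[CH:2]=[CH:4]/C>>CC(C)[C@H:8]1[S:3][O:9][C@H:4](C)[C@H:2]1S(C)(=O)=O` the alkene carbon C2 carries a methylsulfonyl group, and C4 carries a methyl group. The other molecule, `CC(C)/[CH:8]=[S+:3]/[O-:9]`, has an isopropyl group on C8, and O9 stands at its far end, bonded to S3. Two bonds form, C8-C2 and O9-C4, and a five-membered ring closes. C8-S3 drops to a single bond, and C2-C4 drops to a single bond as well. In the methyl member the alkene is `C/[CH:2]=[CH:4]/C`, with a methyl group on C2 in place of the methylsulfonyl group and all else unchanged. The varied group sits on an atom that gains a bond.

The forecaster reasoned that this three-atom partner would pair best with an alkene made poor in electrons. The forecaster argued that two alkyl groups would do little to lower the empty orbital of the alkene. A methylsulfonyl group should lower that orbital strongly, and it should polarize the double bond. Negative charge at C2 should also be stabilized by that group. The forecaster concluded that the methylsulfonyl member would have the lower barrier, and it guessed a size for the gap.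

Unless something else is named, an energy here is an electronic energy at ωB97M-V/def2-TZVP on geometries from B3LYP-D3(BJ)/def2-SVP in the gas phase, and a barrier is counted from the separated molecules. On the order of the two members, the blind forecast that the methylsulfonyl member would have the lower barrier holds: the barrier in electronic energy above the separated molecules at ωB97M-V/def2-TZVP//B3LYP-D3(BJ)/def2-SVP in the gas phase for the methyl member, 19.7 kcal/mol, is higher than that for the methylsulfonyl member, 14.3 kcal/mol. The blind forecast of 3.0 kcal/mol for the gap by which the methylsulfonyl member would lie below the other, both barriers taken in electronic energy above the separated molecules at ωB97M-V/def2-TZVP//B3LYP-D3(BJ)/def2-SVP in the gas phase, came out 2.4 kcal/mol too small. In the calculation, the barrier in electronic energy above the separated molecules at ωB97M-V/def2-TZVP//B3LYP-D3(BJ)/def2-SVP in the gas phase of the methylsulfonyl member lies 5.4 kcal/mol below that of the methyl member.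

The varied group stands on C2, and the bond to ask about next is C8-C2. In the optimised structures, C8-C2 at the transition state of the methylsulfonyl member, 2.31 Å, is longer than that bond at the transition state of the methyl member, 2.21 Å. The other new bond is O9-C4, on the neighbour of C2. There, O9-C4 at the transition state of the methyl member, 2.23 Å, is longer than that bond at the transition state of the methylsulfonyl member, 1.95 Å.

The charges on the four reacting atoms come next, and bond orders are Wiberg bond orders in the IAO basis and charges are IAO charges, at B3LYP-D3(BJ)/def2-SVP. At the atom bearing the varied group, the charge on C2 at the transition state of the methylsulfonyl member, -0.47 e, is more negative than that at the transition state of the methyl member, -0.15 e. At its partner in the double bond, the charge on C4 at the transition state of the methyl member, -0.03 e, is more negative than that at the transition state of the methylsulfonyl member, 0.00 e. At the two ends of the other molecule, the charge on C8 at the transition state of the methylsulfonyl member, -0.24 e, is more positive than that at the transition state of the methyl member, -0.27 e, and the charge on O9 at the transition state of the methyl member, -0.73 e, is more negative than that at the transition state of the methylsulfonyl member, -0.67 e.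

Placed along the path, the transition state of the methyl member is early, and the transition state of the methylsulfonyl member is central. At the end of the step, the reaction energy in electronic energy between the separate, relaxed molecules of the two sides at ωB97M-V/def2-TZVP//B3LYP-D3(BJ)/def2-SVP in the gas phase for the methyl member, -35.7 kcal/mol, and that for the methylsulfonyl member, -35.8 kcal/mol, are about the same. The barrier in electronic energy above the separated molecules at B3LYP-D3(BJ)/def2-SVP in the gas phase for the methylsulfonyl member, -0.8 kcal/mol, is lower than that for the methyl member, 8.7 kcal/mol.

And the bond lengths at the transition state, how do they go with the barrier here?

In this pair the lower barrier in electronic energy above the separated molecules at ωB97M-V/def2-TZVP//B3LYP-D3(BJ)/def2-SVP in the gas phase goes with the longer C8-C2 distance at the transition state.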